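`COC/[N:6]=[C:4](\C)[O:2][C:1](C)=O>>COC[N:6]([C:4](C)=[O:2])[C:1](C)=O`

`C[C:1](=O)[O:2]/[C:4](C)=[N:6]/c1ccc(Cl)cc1>>C[C:1](=O)[N:6](c1ccc(Cl)cc1)[C:4](C)=[O:2]`

Read from left to right, both reactions drawn here are of one class: each is a Mumm rearrangement.

The methoxymethyl member and the 4-chlorophenyl member share one reacting framework. In each, the reactant contains an open chain in which C4 carries a methyl group, a double bond to N6 and a single bond to O2, and O2 is in turn bonded to C1, the carbonyl carbon of an acetyl group. In both reactions the new bond N6-C1 forms and the bond O2-C1 breaks. C4-N6 drops to a single bond and C4-O2 rises to a double bond. As drawn, O2 is then the carbonyl oxygen of C4. The methyl group on C4, and the methyl group and carbonyl oxygen on C1, keep their bonds in the drawing. The one group changed sits on N6, an atom that gains a bond: a methoxymethyl group, joined to N6 through its methylene carbon, in the methoxymethyl member, and a 4-chlorophenyl group, joined to N6 through the ring carbon para to chlorine, in the 4-chlorophenyl member. That group keeps its bond to N6 in both reactions. Each product is an imide: N6 carries two acetyl groups, one built on C1 and one on C4, beside the group that was changed.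

No lower barrier is named where the two lie within 1.0 kcal/mol; one set of geometries, from B3LYP-D3(BJ)/def2-SVP, serves both kinds of energy, and the harmonic frequencies come from there too; the numbers compared are barriers at B3LYP-D3(BJ)/def2-SVP in the gas phase; either member's barrier starts from the reactant at its lowest located minimum; 298.15 K and 1 atm, ideal gas, are the conditions of the free energies.

The methoxymethyl member's barrier stands at 16.4 kcal/mol and the 4-chlorophenyl member's at 17.8 kcal/mol in electronic energy: the two lie 1.4 kcal/mol apart, and the methoxymethyl member has the lower barrier.

In free energy one finds a barrier of 17.1 kcal/mol for the methoxymethyl member and of 18.4 kcal/mol for the 4-chlorophenyl member: the methoxymethyl member has the lower one, by 1.3 kcal/mol.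

Between electronic energy and free energy the two barriers move by +0.7 kcal/mol (the methoxymethyl member) and +0.6 kcal/mol (the 4-chlorophenyl member); the gap, the 4-chlorophenyl member's barrier less the methoxymethyl member's, goes from +1.4 kcal/mol to +1.3 kcal/mol: a move of 0.1 kcal/mol.

With 136 pairs of 109 reactions of this class counted, a single barrier moves by a median of 0.2 kcal/mol, the gap of a pair by a median of 0.3 kcal/mol, signs left aside; eight of ten gaps keep within 0.6 kcal/mol; counted over the 70 pairs whose gap is called in electronic energy: the same order in free energy in 66, the other order in none, too close to call in 4; the count holds this pair too.

When a further pair of the class is taken up, carry the gap over from electronic energy to free energy unchanged and allow 0.6 kcal/mol, which covers eight cases of ten; against a gap's 0.3 kcal/mol, a barrier's own median move is 0.2 kcal/mol: no more; none of these numbers says how accurate the harmonic treatment is.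

This pair's gap moves by 0.1 kcal/mol, within the 0.6 kcal/mol that eight of ten keep; the pair's order holds: the methoxymethyl member has the lower barrier in electronic energy and in free energy.

How often such an estimate holds was counted on some computed cases of the class; for further cases it may hold less often.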